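In `C[S:3][O:2][C:4]1([C:5]#[C:9]c2ccc(C#N)cc2)CCC1>>C[S@:3](=[O:2])[C:9](c1ccc(C#N)cc1)=[C:5]=[C:4]1CCC1`, the bond C9-S3 has to be made and the bond C4-O2 has to be broken. As drawn, from left to right, this step is a [2,3]-sigmatropic rearrangement of a propargylic sulfenate to an allenyl sulfoxide. On the reactant side, S3 carries a methyl group and a single bond to O2, and O2 is joined by a single bond to C4. C4 is a member of a ring of four carbon atoms. Its two ring neighbours are methylene carbons, and its remaining bond goes to C5. C5 and C9 are joined by a triple bond, and C9 bears a benzene ring with a cyano group in the para position. On the product side, S3 bears the methyl group, O2 and C9, and the drawing gives S3 a defined configuration. O2 is terminal and bonded to S3 alone. C9 bears the cyanophenyl ring, S3 and C5. C5 stands between two double bonds, one to C9 and one to C4, and carries no substituent. The double bond to C4 lies outside the ring of four carbon atoms. The triple bond C9-C5 of the reactant is a double bond in the product, and C5-C4 and O2-S3, single bonds in the reactant, are double bonds in the product. No formal charge is drawn on either side. At the transition state, the reacting atoms S3, O2, C4, C5 and C9 form a ring of five atoms. The energies are electronic, in the gas phase; by reaction energy is meant the difference between the reactant and the product, each at its lowest located minimum; both levels are run on one set of geometries, from B3LYP-D3(BJ)/def2-SVP. This step's reaction energy reads 4.6 kcal/mol at M06-2X/def2-TZVP and 2.4 kcal/mol at ωB97M-V/def2-TZVP; the shift is -2.2 kcal/mol. Within the class, over 138 counted steps, the shift has a median of -2.6 kcal/mol, eight of ten from -3.4 kcal/mol to -1.9 kcal/mol; among those counted, this step lies inside that span. For a further step in this class, the reaction energy at ωB97M-V/def2-TZVP is estimated as the one at M06-2X/def2-TZVP less 2.6 kcal/mol, give or take 0.8 kcal/mol, as far as that span reaches from the median; such a margin covers the move from one level to the other and says nothing of the error left at the second. For this step the rule yields 4.6 kcal/mol less 2.6 kcal/mol, that is 2.0 kcal/mol; at ωB97M-V/def2-TZVP the calculation gives 2.4 kcal/mol, a gap of 0.4 kcal/mol, inside the margin; without the median shift the two values lie 2.2 kcal/mol apart. By experiment this kind of rearrangement runs downhill, even where a calculation makes it uphill: in solution, propargylic sulfenates as a rule turn wholly into the allenyl sulfoxides.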